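I start at the reactant end of the path, with the two partners as drawn. On one side I have `F[C]F`. On the other I have `CC[SiH3]`. The whole step reads `F[C:6]F.CC[SiH3:3]>>CC[SiH2:3][CH:6](F)F`. The step drawn here, read from left to right, is an insertion of a singlet carbene into the Si-H bond of a hydrosilane.

I take the carbene first. C6 carries two fluorine atoms and nothing else. I count two bonds on that carbon as drawn. Now the hydrosilane. Si3 carries an ethyl group and three hydrogens. One of those three is named H3. I pick H3 out and leave the other two alone. Then I read the product, `CC[SiH2:3][CH:6](F)F`. There C6 holds two fluorine atoms, Si3 and the former H3. So C6 has four bonds in the product. Si3 also has four bonds there, with C6 in the place of H3. The ethyl group stays on Si3. Both other hydrogens stay on Si3 too. That gives me my list. C6-Si3 forms. C6-H3 forms. Si3-H3 breaks. Two bonds form and one breaks. All three run among just C6, Si3 and H3. Every other bond in the drawing stays in place.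

I want numbers on these three bonds, so I settle my terms now. The bond orders are of Wiberg's kind, in the IAO basis and the charges are IAO charges. Here the level is B3LYP-D3(BJ)/def2-SVP in the gas phase, energies are told in electronic energy and a barrier is measured from the complex of the two partners, save where something else is named.

I put my eye on C6, Si3 and H3. 3% of the way along the stretch of the path in which the bonds change, the electronic energy at B3LYP-D3(BJ)/def2-SVP in the gas phase lies 3.0 kcal/mol above the complex of the two partners; C6-Si3 measures 2.87 Å (bond order 0.08), C6-H3 measures 2.40 Å (0.04), Si3-H3 measures 1.50 Å (0.91).

I keep Si3-H3 in view and move on to the top of the climb. How high is the barrier? The calculation gives a barrier of 11.2 kcal/mol in electronic energy above the complex of the two partners at B3LYP-D3(BJ)/def2-SVP in the gas phase. Beside it stands a barrier of 12.8 kcal/mol in electronic energy above the complex of the two partners at ωB97M-V/def2-TZVP//B3LYP-D3(BJ)/def2-SVP in the gas phase.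

Where does the transition state lie? Early or late is judged here by the bond orders: on average the three forming and breaking bonds have come 48% of their way at the transition state (early under 40%, late over 60%), which makes it central; the place on the way, in per cent of the stretch, is a second measure. On the second measure, the transition state lies at 70% of the stretch of the path in which the bonds change. The path runs in one stage.

Now I return to C6-H3, Si3-H3 and C6-Si3 once more. 96% of the way along the stretch of the path in which the bonds change, the electronic energy at B3LYP-D3(BJ)/def2-SVP in the gas phase lies 15.4 kcal/mol below the complex of the two partners; C6-Si3 measures 1.93 Å (bond order 0.78), C6-H3 measures 1.15 Å (0.87), Si3-H3 measures 1.97 Å (0.06). The point at 96% of that stretch is not the path's end: its energy stands 42.9 kcal/mol above the minimum at the product end of the path. The calculation finds a reaction energy of -58.3 kcal/mol in electronic energy between the minima at the two ends of the path at B3LYP-D3(BJ)/def2-SVP in the gas phase.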